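`CC(C)(C)[C@:2]1(C)[CH:7]=[CH:1][CH2:3]1>>CC(C)(C)/[C:2](C)=[CH:7]/[CH:1]=[CH2:3]`

`CC(C)(C)O[C@:2]1(C)[CH:7]=[CH:1][CH2:3]1>>CC(C)(C)O/[C:2](C)=[CH:7]/[CH:1]=[CH2:3]`

One class holds both reactions shown: taken from left to right as drawn, either one is an electrocyclic ring opening of a cyclobutene.

The single change between the two structures stands on C2: the tert-butyl member carries a tert-butyl group there, and the tert-butoxy member carries a tert-butoxy group. On the left-hand side of each reaction stands a cyclobutene, its ring made up of the four carbons C2, C7, C1 and C3, with the ring double bond at C7-C1 and a methyl group as the second substituent on C2. On the right-hand side of each stands an open-chain diene, its carbon chain running from C2 through C7 and C1 to a methylene end at C3. In both reactions C2-C3 breaks. C2-C7 rises to a double bond, C1-C3 rises to a double bond, and C7-C1 drops to a single bond. The changed group stands on C2 on both sides, directly on an atom whose bonds change: on the left-hand side C2 is a ring atom, and on the right-hand side it is a double-bonded chain end. In the tert-butyl member C2 is bonded to a carbon of the group. In the tert-butoxy member C2 is bonded to the oxygen of the group, and that oxygen bears the tert-butyl unit.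

Lower means further towards the negative; at 1.0 kcal/mol or less apart, two reaction energies are too close to call; one definition serves both members: right-hand side less left-hand side, taken between the reactant and the product, each at its lowest located minimum; the four reaction energies are computed at B3LYP-D3(BJ)/def2-SVP for the gas phase; structures are not part of the comparison: reactants and products are those of B3LYP-D3(BJ)/def2-SVP, and so are the harmonic frequencies; the zero-point-corrected energy of a molecule is its electronic energy together with what its harmonic vibrations hold at absolute zero.

In electronic energy the reaction energy of the tert-butyl member is -13.5 kcal/mol and that of the tert-butoxy member -17.7 kcal/mol: the tert-butoxy member is lower in reaction energy by 4.2 kcal/mol.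

The reaction energies in the zero-point-corrected energy are -14.0 kcal/mol (the tert-butyl member) and -18.4 kcal/mol (the tert-butoxy member); the difference comes to 4.4 kcal/mol, and the lower value belongs to the tert-butoxy member.

Subtracting the tert-butyl member's reaction energy from the tert-butoxy member's gives the energy of a formal exchange: the tert-butoxy member's reaction forwards, the tert-butyl member's backwards.

On going from electronic energy to the zero-point-corrected energy the reaction energy of the tert-butyl member shifts by -0.5 kcal/mol, the one of the tert-butoxy member by -0.7 kcal/mol; the difference between the two changes by 0.2 kcal/mol, from -4.2 kcal/mol to -4.4 kcal/mol.

The count for this class covers 177 pairs built from 120 reactions: by size, reaction energies shift by 0.8 kcal/mol in the median and differences change by 0.2 kcal/mol; eight in ten differences change by no more than 0.3 kcal/mol; 114 pairs can be ranked in electronic energy, and in the zero-point-corrected energy the ranking is unchanged in 111, reversed in none and lost, as too close, in 3; this pair is one of the pairs counted for the class.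

If a pair is a new one of this class, take the difference in the zero-point-corrected energy to be its value in electronic energy: within 0.3 kcal/mol of that value eight times out of ten; the lower member stays the lower in 111 of 114 pairs that can be ranked; for a single reaction energy the median shift is 0.8 kcal/mol: at least twice a difference's 0.2 kcal/mol; what is measured is the change of the kind of energy, not the error of the harmonic treatment.

Carried over unchanged, this pair's difference would be off by 0.2 kcal/mol, within the 0.3 kcal/mol allowed; the tert-butoxy member stays the lower member, in electronic energy and in the zero-point-corrected energy.

How often such an estimate holds was counted on some computed cases of the class; for further cases it may hold less often.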